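`CO[C:7](=[CH2:8])/[CH:4]=[CH:1]/c1ccccc1.N#C[C:6]#[C:5]C#N`

The ring in which the bonds change holds six atoms, C1, C4, C7 and C8 of one molecule and C5 and C6 of the other, in the step `CO[C:7](=[CH2:8])/[CH:4]=[CH:1]/c1ccccc1.N#C[C:6]#[C:5]C#N>>CO[C:7]1=[CH:4][C@@H:1](c2ccccc2)[C:5](C#N)=[C:6](C#N)[CH2:8]1`. In the drawing, C7 carries the methoxy group, C1 carries the phenyl group, and C5 and C6 each carry a cyano group. C8-C6 and C1-C5 are the two new bonds. C7-C4 rises to a double bond, while C8-C7 and C4-C1 each drop to a single bond, and the triple bond C6-C5 becomes a double bond. The step drawn here, read from left to right, is a Diels-Alder reaction with an alkyne as the dienophile.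

How high is the barrier at the one saddle point of this step? Which numbers can stand for it, and how far apart do they lie? Unless something else is named, an energy here is an electronic energy at ωB97M-V/def2-TZVP on geometries from B3LYP-D3(BJ)/def2-SVP in the gas phase and a barrier is counted from the separated molecules. On that convention, the step has a 14.5 kcal/mol barrier in electronic energy above the separated molecules at ωB97M-V/def2-TZVP//B3LYP-D3(BJ)/def2-SVP in the gas phase.

What happens when the kind of energy changes, with the structures kept? Zero-point energy is the vibrational energy that a molecule retains even at absolute zero. With this term included, the calculation arrives at a 15.5 kcal/mol barrier in electronic energy with zero-point energy above the separated molecules at ωB97M-V/def2-TZVP//B3LYP-D3(BJ)/def2-SVP in the gas phase. The same comparison can be made at the level of the geometries: at B3LYP-D3(BJ)/def2-SVP in the gas phase, electronic energy with zero-point energy in place of electronic energy moves the barrier, counted from the separated molecules, by 1.0 kcal/mol: the two values count as about the same. Enthalpy is the next kind, and the step then has a 15.0 kcal/mol barrier in enthalpy above the separated molecules at ωB97M-V/def2-TZVP//B3LYP-D3(BJ)/def2-SVP in the gas phase. The matching comparison runs the same way: at B3LYP-D3(BJ)/def2-SVP in the gas phase, enthalpy in place of electronic energy moves the barrier, counted from the separated molecules, by 0.5 kcal/mol: the two values count as about the same.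

What does free energy make of the same saddle point? In its harmonic form, the step has a 26.6 kcal/mol barrier in free energy (harmonic, 1 atm) above the separated molecules at ωB97M-V/def2-TZVP//B3LYP-D3(BJ)/def2-SVP in the gas phase. For the geometries' own level, at B3LYP-D3(BJ)/def2-SVP in the gas phase, free energy (harmonic, 1 atm) in place of electronic energy raises the barrier, counted from the separated molecules, by 12.1 kcal/mol. The treatment of the low modes is a further choice, and with it the calculation arrives at a 27.5 kcal/mol barrier in free energy (low modes after Grimme, 1 atm) above the separated molecules at ωB97M-V/def2-TZVP//B3LYP-D3(BJ)/def2-SVP in the gas phase. Here too there is a counterpart: at B3LYP-D3(BJ)/def2-SVP in the gas phase, free energy (low modes after Grimme, 1 atm) in place of electronic energy raises the barrier, counted from the separated molecules, by 13.0 kcal/mol.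

The standard state remains. Changing it in the harmonic form leads to a 24.7 kcal/mol barrier in free energy (harmonic, 1 M) above the separated molecules at ωB97M-V/def2-TZVP//B3LYP-D3(BJ)/def2-SVP in the gas phase. The counterpart is this: at B3LYP-D3(BJ)/def2-SVP in the gas phase, free energy (harmonic, 1 M) in place of electronic energy raises the barrier, counted from the separated molecules, by 10.2 kcal/mol. Changing it with the low-mode treatment leads to a 25.6 kcal/mol barrier in free energy (low modes after Grimme, 1 M) above the separated molecules at ωB97M-V/def2-TZVP//B3LYP-D3(BJ)/def2-SVP in the gas phase. Again there is a counterpart: at B3LYP-D3(BJ)/def2-SVP in the gas phase, free energy (low modes after Grimme, 1 M) in place of electronic energy raises the barrier, counted from the separated molecules, by 11.1 kcal/mol.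

What remains when the energy is electronic again and the method alone changes? Keeping the structures of the saddle point and of the minima on both sides as B3LYP-D3(BJ)/def2-SVP gave them, the barrier in electronic energy above the separated molecules in the gas phase is 6.5 kcal/mol at B3LYP-D3(BJ)/def2-SVP, 8.9 kcal/mol at B3LYP-D3(BJ)/def2-TZVP, 6.8 kcal/mol at PBE0-D3(BJ)/def2-TZVP, 12.1 kcal/mol at ωB97X-D/6-311+G(d,p) and 14.5 kcal/mol at ωB97M-V/def2-TZVP. Each comparison now starts from the level that produced the geometries. The same functional with the other basis set comes first: from B3LYP-D3(BJ)/def2-SVP to B3LYP-D3(BJ)/def2-TZVP//B3LYP-D3(BJ)/def2-SVP the barrier, counted from the separated molecules, rises by 2.4 kcal/mol; both barriers are in electronic energy in the gas phase. A change of functional comes next: from B3LYP-D3(BJ)/def2-SVP to PBE0-D3(BJ)/def2-TZVP//B3LYP-D3(BJ)/def2-SVP the barrier, counted from the separated molecules, moves by 0.3 kcal/mol: the two values count as about the same; both barriers are in electronic energy in the gas phase. The third comparison is this: from B3LYP-D3(BJ)/def2-SVP to ωB97X-D/6-311+G(d,p)//B3LYP-D3(BJ)/def2-SVP the barrier, counted from the separated molecules, rises by 5.6 kcal/mol; both barriers are in electronic energy in the gas phase.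

Where does the step lead? It ends at `CO[C:7]1=[CH:4][C@@H:1](c2ccccc2)[C:5](C#N)=[C:6](C#N)[CH2:8]1`, a six-membered ring that holds the double bond C7-C4 and bears both cyano groups on C5 and C6. The step has a reaction energy that comes to -52.6 kcal/mol in electronic energy between the minima at the two ends of the path at B3LYP-D3(BJ)/def2-SVP in the gas phase. The step has a reaction energy that comes to -60.6 kcal/mol in electronic energy between the minima at the two ends of the path at ωB97M-V/def2-TZVP//B3LYP-D3(BJ)/def2-SVP in the gas phase.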